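Begin at the reactant end of the path, with the two molecules as drawn. On one side you have `[CH2-:9]/[N+:5](C)=[CH:3]/C(C)=O`. What do you see in it? C3 carries an acetyl group and a hydrogen, and it is joined to N5. N5 carries a methyl group and a formal positive charge. C9 is a methylene end on that same nitrogen, and it bears the formal negative charge. On the other side you have `[CH2:6]=[CH:2]C(N)=O`, a small molecule with one carbon-carbon double bond, C6-C2. C2 carries the amide group and C6 is the bare methylene end.

The step drawn here, read from left to right, is a 1,3-dipolar cycloaddition of an azomethine ylide to an alkene.

So which bonds have to change? Write the whole step out and read it atom by atom: `CC(=O)/[CH:3]=[N+:5](\C)[CH2-:9].NC(=O)[CH:2]=[CH2:6]>>CC(=O)[C@@H:3]1[N:5](C)[CH2:9][C@H:2](C(N)=O)[CH2:6]1`. Two bonds form, C3-C6 and C9-C2. C3, the carbon with the acetyl group, takes up C6, the methylene end of the alkene. C9 takes up C2, the carbon with the amide group. C6-C2 drops to a single bond. Now look at the molecule on the right, `CC(=O)[C@H:3]1[CH2:6][C@@H:2](C(N)=O)[CH2:9][N:5]1C`: a saturated five-membered ring with one nitrogen in it, and with the drawn charges gone. In that ring N5 is a neutral nitrogen with three single bonds, and C3 and C2 are drawn as stereocentres.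

The transition state between these two ends has the endo shape. Here is what you should ask of it. How far along the path does it lie? How high does it stand? Does the path run in one stage or in several? And where does each of the two new bonds reach its midpoint?

You need two conventions to read what comes next. Unless something else is named, an energy here is an electronic energy at B3LYP-D3(BJ)/def2-SVP in the gas phase, and a barrier is counted from the complex of the two partners. Bond orders are Wiberg bond orders in the IAO basis and charges are IAO charges.

Now walk the path. Put your eye on the gap between C3 and C6 and on the gap between C9 and C2. 4% into the stretch of the path in which the bonds change, the electronic energy at B3LYP-D3(BJ)/def2-SVP in the gas phase stands at 1.1 kcal/mol above the complex of the two partners; C3-C6 is 2.61 Å long (bond order 0.13), C9-C2 is 2.74 Å long (0.09).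

Where is the top of the climb? The transition state comes at 35% of the stretch of the path in which the bonds change, and judged by how far the bond changes have come, the transition state is early.

How high is that top? The calculation gives a 3.4 kcal/mol barrier in electronic energy above the complex of the two partners at B3LYP-D3(BJ)/def2-SVP in the gas phase. Beside it stands a 4.2 kcal/mol barrier in electronic energy above the complex of the two partners at ωB97M-V/def2-TZVP//B3LYP-D3(BJ)/def2-SVP in the gas phase.

Is there one climb, or are there more? The path runs in one stage.

What about the midpoints of the two new bonds? C3-C6 is half changed at 50% of the stretch of the path in which the bonds change, and C9-C2 is half changed at 56% of that stretch.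

Now go over to the other side of the saddle and look at the same two gaps once more. 76% into the stretch of the path in which the bonds change, the electronic energy at B3LYP-D3(BJ)/def2-SVP in the gas phase stands at 13.4 kcal/mol below the complex of the two partners; C3-C6 is 1.82 Å long (bond order 0.80), C9-C2 is 1.97 Å long (0.70). The point at 76% of that stretch is not the path's end: its energy stands 24.8 kcal/mol above the minimum at the product end of the path. For the whole step the calculation finds a reaction energy of -38.2 kcal/mol in electronic energy between the minima at the two ends of the path at B3LYP-D3(BJ)/def2-SVP in the gas phase. B3LYP-D3(BJ)/def2-SVP puts this step's reaction energy too high: on the same geometries ωB97M-V/def2-TZVP gives -47.8 kcal/mol.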